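`C#[C:2][NH:9][C:1](N)=[O:8]`

Take the ring of four reacting atoms at the saddle point of this step, N9, C1, O8 and C2, and keep it in view as you read the reaction: `C#[C:2][NH:9][C:1](N)=[O:8]>>[H]/[N:9]=[C:1](\N)[O:8][C:2]#C`. Sorted by what happens to the bonds, this step stands with steps that start from one molecule, from two public data sets, recomputed at one level, in which likewise a carbon-oxygen bond forms, a carbon-nitrogen bond breaks, a carbon-nitrogen single bond becomes a double bond and a carbon-oxygen double bond becomes a single bond. In the steps of one class the same bonds change and the same ones share an atom; the members have at most 10 non-hydrogen atoms.

What is the reactant? It is a urea with an ethynyl group on one of its nitrogens. C1 is the carbonyl carbon: it carries a double bond to O8, a single bond to N9 and an amino group. N9 bears one hydrogen and the ethynyl group, which it holds through C2. That carbon is triple-bonded to a terminal carbon with a hydrogen of its own. Which bonds change? You have four to follow, and each is an edge of that ring. The bond C2-O8 forms, joining the oxygen to the alkyne carbon. The bond N9-C2 breaks. The bond N9-C1 rises to a double bond, and C1-O8 drops to a single bond. What is new in the product? O8 now links C1 to the ethynyl group, and N9 is an imine nitrogen that bears its hydrogen and no other substituent beyond C1.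

In this class one molecule passes through the saddle point; level, geometries and harmonic frequencies: B3LYP-D3(BJ)/def2-SVP; an ideal gas, 298.15 K, 1 atm; barriers count from the minimum at the reactant end of the path. From electronic to Gibbs free energy a barrier adds three changes: zero-point energy, thermal enthalpy, and entropy times minus the temperature. For this step the calculation gives 66.0 kcal/mol in electronic energy and 64.3 kcal/mol in free energy: its correction is -1.7 kcal/mol. Among 111 steps of this class the correction runs from -3.1 kcal/mol to -1.1 kcal/mol in four cases of five, with -2.3 kcal/mol as its median; the step told here lies inside that range. With 2.3 kcal/mol taken off, the electronic barrier met the barrier in free energy within 1.2 kcal/mol in at least four of five counted steps; the same serves for a further step of the class. On this step the rule predicts 63.7 kcal/mol, the calculation finds 64.3 kcal/mol, 0.6 kcal/mol away, inside the margin.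

How often such an estimate holds was counted on some computed cases of the class; for further cases it may hold less often.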